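A: The drawn structures come first: `C1CN(CCC1)c1ccc(C(=O)/[CH:9]=[CH:5]/c2c(Cl)cccc2)cc1.[CH:6]1=[CH:1]C[CH:7]=[CH:4]1>>c1ccc(c(c1)[C@@H:5]1[C@@H:7]2C[C@H:1]([C@H:9]1C(=O)c1ccc(cc1)N1CCCCC1)[CH:6]=[CH:4]2)Cl`. The substrate carries a double bond between C9 and C5. C5 bears the ring with the ortho chlorine. C9 bears the ketone carbon, and the aryl ring of that ketone has a piperidine nitrogen in the para position.

B: And the other reactant?

A: In the cyclopentadiene, C7 and C1 are the two ring carbons that flank the methylene carbon. Its double bonds are C7-C4 and C6-C1, with the single bond C4-C6 between them.

B: What must change between the two sides?

A: C5-C7 forms and C9-C1 forms. C9-C5, C7-C4 and C6-C1 each drop to a single bond, and C4-C6 rises to a double bond. As drawn, the step is a Diels-Alder reaction.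

B: What could be said from the structures?

A: The forecaster saw the structures, the bonds that change, the method and the questions, but no number. The forecaster reasoned that the ketone would draw electron density away from the double bond, especially from C5. It reasoned that the para piperidine nitrogen would push density toward the carbonyl and make the ketone a poorer acceptor.

B: And the ring on C5?

A: The forecaster expected that ring to lose part of its conjugation at the saddle point, and it thought the ortho chlorine would twist the ring. These effects should raise the barrier above that of a simple vinyl ketone. The forecaster argued that attractive contact between the large aromatic groups and the diene would work against this. It also reasoned that an electronic energy would carry no entropy penalty and no zero-point correction.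

B: What about the two forming bonds?

A: The forecaster reasoned that the acceptor orbital would have its largest coefficient on C5. It expected C5-C7 to be the shorter forming bond, and it expected C9-C1 to be the longer one. It thought the chlorophenyl ring would temper the advance at C5, so the difference should be moderate.

B: And the calculation?

A: The neural network potential OrbMol v2 gave the energies and structures. The potential aims to copy ωB97M-V with def2-TZVPD. Energies and geometries both include a correction from a small network trained on related steps at the potential's target DFT level. The scale is gas-phase electronic energy, from the separated molecules. The reactants face an 11.0 kcal/mol barrier. The blind guess of 13.0 kcal/mol for the barrier was 2.0 kcal/mol too high. The path was followed from one initial conformer.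

B: How do the two sides compare?

A: This step carries a reaction energy that comes to -27.2 kcal/mol, between the separate, relaxed molecules of the two sides.

B: What do the bonds look like at the transition state?

A: GFN2-xTB gave charges and Wiberg bond orders. The new bonds appear as C5-C7 with a bond order of 0.36 at the saddle and C9-C1 with a bond order of 0.28. In the substrate the computation finds C9-C5 with a bond order of 1.41. Around the cyclopentadiene ring it has C7-C4 with a bond order of 1.43, C4-C6 with a bond order of 1.41 and C6-C1 with a bond order of 1.47.

B: And the distances?

A: The new bonds stand as C5-C7 at 1.57 Å in the path's last minimum and C9-C1 at 1.57 Å at the end of the path.

B: And at the transition state?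

A: The optimised structure shows C5-C7 at 2.12 Å in the transition state. The forecast of 2.14 Å for C5-C7 ended up 0.02 Å too long. The other forming bond comes to C9-C1 at 2.28 Å in the transition state. The forecast of 2.36 Å for C9-C1 turned out 0.08 Å too long. The carbonyl group on the alkene lies under the diene (endo), and the other approach is not told here.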